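The bonds to be made and broken in `[H]/N=[CH:6]\[CH:3]=C.CC(N)[OH:8]>>[H]/N=[CH:6]\[O:8]C(C)N.C=[CH2:3]` are four: H8-C3 forms, O8-C6 forms, O8-H8 breaks and C6-C3 breaks. Sorted by what happens to the bonds, this step stands with steps that start from two molecules, from a public data set, recomputed alike, in which likewise a carbon-hydrogen bond forms, a carbon-oxygen bond forms, a carbon-carbon bond breaks and a hydrogen-oxygen bond breaks. The sorting looks at the changing bonds and at which of them share an atom, at nothing beyond in the molecules; the members hold up to 10 non-hydrogen atoms. One molecule is an open chain of four heavy atoms: an imine nitrogen bearing one hydrogen is double-bonded to C6, C6 bears one hydrogen and a single bond to C3, and C3 bears one hydrogen and a double bond to a methylene end. The other molecule has a saturated carbon bearing a methyl group, an amino group, one hydrogen and a hydroxyl group, with O8 as the hydroxyl oxygen and H8 as its hydrogen. H8 passes from O8 to C3, and O8 takes the place of C3 on C6. At the saddle point the reacting atoms C3, C6, O8 and H8 form a ring of four atoms. The new bond O8-C6 stands in one product: C6 now bears the imine nitrogen, its hydrogen and O8, and O8 links it to the carbon with the methyl and amino groups. The new bond H8-C3 stands in the other: C3 now bears two hydrogens, and with the methylene end it is ethylene. Counted from the separated molecules: electronic energies, gas phase, geometries from B3LYP-D3(BJ)/def2-SVP throughout. +8.5 kcal/mol: by so much this step's barrier moves from B3LYP-D3(BJ)/def2-SVP, 72.7 kcal/mol, to ωB97M-V/def2-TZVP, 81.2 kcal/mol. The class's own record, 69 steps computed alike: a median move of +8.8 kcal/mol, eight of ten from +6.8 kcal/mol to +10.3 kcal/mol: this step lies inside that span. What to allow for on a next step of this class computed alike: 2.0 kcal/mol around the barrier at B3LYP-D3(BJ)/def2-SVP with the class's median added, as in eight of ten or more of these steps. Left as it stands, this step's 72.7 kcal/mol at B3LYP-D3(BJ)/def2-SVP lies 8.5 kcal/mol from its barrier at ωB97M-V/def2-TZVP; the sum with the median, 81.5 kcal/mol, is 0.3 kcal/mol off, within the allowance. This step is one of the 69 steps counted.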